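Notes to self on the two four-centre shifts of `[CH2:8]=[CH:1][NH:3][CH:4]=[O:2]`. What the drawing shows: a nitrogen, N3, carries one hydrogen and sits between two unsaturated groups. On one side is the formyl carbon C4 with its carbonyl oxygen O2; on the other is the vinyl carbon C1, doubly bonded to the terminal methylene carbon C8. Each group is a possible migrant, and each has a landing site two atoms away from where it leaves.

Channel 2, written out as `O=[CH:4][NH:3][CH:1]=[CH2:8]>>[H]/[N:3]=[CH:1]\[CH2:8][CH:4]=O`: the formyl group moves from nitrogen to the terminal carbon. C4-C8 forms, N3-C4 breaks, N3-C1 rises to a double bond, and C1-C8 drops to a single bond. The reacting atoms form a ring of four atoms. The product `[H]/N=C\CC=O` has an imine and an aldehyde with a methylene group between them.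

Channel 1, written out as `C=[CH:1][NH:3][CH:4]=[O:2]>>[H]/[N:3]=[CH:4]/[O:2][CH:1]=C`: the vinyl group moves from nitrogen to the carbonyl oxygen. C1-O2 forms, N3-C1 breaks, N3-C4 rises to a double bond, and C4-O2 drops to a single bond. Again a ring of four atoms. The product `[H]/N=C/OC=C` has the vinyl group on oxygen and an imine carbon next to that oxygen.

What would one say before seeing numbers? The forecaster reasoned that the comparison depends on which migrating carbon could bind two partners at once. It thought that a carbonyl carbon could take electron density into its carbon-oxygen antibonding orbital and would tolerate a bridged arrangement. It reasoned that a vinyl carbon would have only its own pi system to offer, which it judged poorly oriented for bridging. The forecaster argued that the nitrogen lone pair would push density toward the terminal carbon and prime it for attack on the formyl carbon. The forecaster expected that channel 2 would have the lower barrier.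

Conventions before any energy: barriers are counted from the reactant as the data set optimised it on its own; unless something else is named they are given in electronic energy, in the gas phase, at B3LYP-D3/TZVP. The energies are the RGD1 data set's own, at B3LYP-D3/TZVP; the set assigned each saddle point to its reaction with a trained classifier and reports no path followed from any of them at a DFT level; bond orders and charges are ours, at B3LYP-D3(BJ)/def2-SVP on the data set's geometries.

As to which barrier sits where: the blind forecast that channel 2 would have the lower barrier holds: the barrier in electronic energy at B3LYP-D3/TZVP in the gas phase (above the reactant as the data set optimised it on its own) on channel 2, 57.4 kcal/mol, is lower than that on channel 1, 67.9 kcal/mol. For the size of the difference, the blind forecast of 8.0 kcal/mol for the gap by which channel 2 would lie below the other, both barriers taken in electronic energy at B3LYP-D3/TZVP in the gas phase (above the reactant as the data set optimised it on its own), came out 2.5 kcal/mol too small.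

Now the saddle points one at a time. A word on terms: by bond order is meant the Wiberg bond order in the IAO basis, at B3LYP-D3(BJ)/def2-SVP on the data set's geometries. The optimised structure for the formyl shift has C4-C8 at 1.93 Å and N3-C4 at 1.65 Å at the transition state of channel 2. There the two forming and breaking bonds have made 48% of their change in bond order on average, and the bond changes come with a synchronicity of 0.88 at the transition state of channel 2. This shift has a reaction energy on channel 2 of 16.0 kcal/mol in electronic energy at B3LYP-D3/TZVP in the gas phase (between the molecules of the two sides, each as the data set optimised it on its own).

The vinyl shift shows C1-O2 at 1.82 Å and N3-C1 at 1.90 Å at the transition state of channel 1. In that structure the two forming and breaking bonds have made 53% of their change in bond order on average, with a synchronicity of 0.94 at the transition state of channel 1. On the energy of this product side, the calculation finds a reaction energy on channel 1 of 23.3 kcal/mol in electronic energy at B3LYP-D3/TZVP in the gas phase (between the molecules of the two sides, each as the data set optimised it on its own).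

Side by side, one question at a time. Where does each saddle point sit between its two sides? The transition state is central in both channels. How evenly do the bonds change? The synchronicity at the transition state of channel 2, 0.88, is smaller than that at the transition state of channel 1, 0.94.

The verdict for my summary card: channel 2 has the lower barrier of the two channels told here, and the barrier in electronic energy at B3LYP-D3/TZVP in the gas phase (above the reactant as the data set optimised it on its own) of channel 2 lies 10.5 kcal/mol below that of channel 1.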